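Notes to self, starting with the reacting atoms and their neighbours. In `CC(=O)c1ccc(-[c:1]2[n:5][n:6](C3CC3)[c:2](=O)[o:8]2)cc1`, C1 carries a benzene ring, and that ring has an acetyl group para to C1. N6 carries a cyclopropyl group, bonded through one of its ring carbons. C2 carries an exocyclic carbonyl oxygen, which has no label. N5 and O8 carry no substituent at all. The whole step as drawn: `CC(=O)c1ccc(-[c:1]2[n:5][n:6](C3CC3)[c:2](=O)[o:8]2)cc1>>CC(=O)c1ccc([C:1]#[N+:5][N-:6]C2CC2)cc1.O=[C:2]=[O:8]`. The step drawn here, read from left to right, is a loss of carbon dioxide from a 1,3,4-oxadiazol-2(3H)-one to a nitrile imine.

The heterocycle is a five-membered ring with two neighbouring nitrogens. Its sequence runs C1, N5, N6, C2, O8 and back to C1, and written out with localised bonds it has a double bond between C1 and N5. Two bonds break, C1-O8 and N6-C2, and no bond forms between atoms that were not already joined. Cutting both splits the ring into two fragments, one holding C2 and O8, the other holding C1, N5 and N6. C2-O8 rises to a double bond. C2 now bears two double bonds to oxygen, and that fragment leaves as `O=C=O`. The other fragment is `CC(=O)c1ccc([C:1]#[N+:5][N-:6]C2CC2)cc1`. There C1-N5 is drawn as a triple bond, C1 bears only that triple bond and the aryl ring, N5 has a formal positive charge, and N6 has a formal negative charge.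

Gas phase, electronic energies, barriers from the reactant at its lowest located minimum; the geometries come from B3LYP-D3(BJ)/def2-SVP. At B3LYP/def2-SVP this step's barrier is 54.9 kcal/mol, at B3LYP-D3(BJ)/def2-SVP 55.1 kcal/mol: a move by +0.2 kcal/mol. In its class 111 steps are computed alike, median move +0.1 kcal/mol; eight of ten of those steps lie between -0.3 kcal/mol and +0.2 kcal/mol: this step lies at the upper edge of that span. The class's median move is small, +0.1 kcal/mol, so it is the allowance that counts; what carries over to a next step computed alike is the barrier at B3LYP/def2-SVP plus the class's median, with an allowance of 0.4 kcal/mol, as an estimate of the barrier at B3LYP-D3(BJ)/def2-SVP: in the class itself that held for eight of ten or more of the steps. Taken as it is, this step's barrier at B3LYP/def2-SVP misses the one at B3LYP-D3(BJ)/def2-SVP by 0.2 kcal/mol; the class's median added gives a sum of 55.0 kcal/mol, 0.1 kcal/mol away: within the allowance. The 111 steps counted do not include this step.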